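`Cl/[CH:4]=[CH:3]/[CH:1]=[CH2:6].Brc1ccc(C[CH:2]=[O:5])cc1`

Two bonds have to be made, C4-C2 and C6-O5, and the step on the board is `Cl/[CH:4]=[CH:3]/[CH:1]=[CH2:6].Brc1ccc(C[CH:2]=[O:5])cc1>>Cl[C@@H:4]1[CH:3]=[CH:1][CH2:6][O:5][C@H:2]1Cc1ccc(Br)cc1`. We read the rest off the drawing. C2-O5 drops to a single bond. C4-C3 drops to a single bond, and so does C1-C6, while C3-C1 rises to a double bond. C4 keeps its chlorine, C2 keeps its bromobenzyl group, and the new ring runs C4, C3, C1, C6, O5, C2: six atoms, one of them oxygen.

As drawn, from left to right, this step is a hetero-Diels-Alder reaction of a diene with a heterodienophile.

The saddle point between these two ends is an exo one, with the reacting atoms in a ring of six atoms. Now, what do we mean when we say the barrier of this step? From which zero do we count, in which kind of energy, and at which level? How far does the number move when we keep the structures and change the level? Let us fix a convention before we write any energy down: unless something else is named, barriers are counted from the separated molecules and given in electronic energy, in the gas phase, at ωB97M-V/def2-TZVP//B3LYP-D3(BJ)/def2-SVP.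

For this saddle point, the calculation gives a barrier of 23.6 kcal/mol above the separated molecules, in electronic energy at ωB97M-V/def2-TZVP//B3LYP-D3(BJ)/def2-SVP in the gas phase. That is one number for one saddle point, and we now put others beside it. We keep every geometry as it stands and change only the level at which the energy is evaluated.

On the geometries optimised at B3LYP-D3(BJ)/def2-SVP, the saddle point's and those of the minima on both sides, the barrier in electronic energy above the separated molecules in the gas phase comes to 16.8 kcal/mol at B3LYP-D3(BJ)/def2-SVP, 19.6 kcal/mol at M06-2X/6-31G(d), 21.0 kcal/mol at ωB97X-D/def2-SVP and 23.6 kcal/mol at ωB97M-V/def2-TZVP.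

We take the level of the geometries as our reference for two of these entries. With B3LYP-D3(BJ)/def2-SVP as the reference, M06-2X/6-31G(d)//B3LYP-D3(BJ)/def2-SVP gives a barrier, counted from the separated molecules, that is 2.8 kcal/mol higher, in electronic energy in the gas phase. On the same board, with B3LYP-D3(BJ)/def2-SVP as the reference, ωB97X-D/def2-SVP//B3LYP-D3(BJ)/def2-SVP gives a barrier, counted from the separated molecules, that is 4.2 kcal/mol higher, in electronic energy in the gas phase.

Where does the step lead once the new ring has closed? The path has a -24.3 kcal/mol reaction energy between the minima at the two ends of the path, in electronic energy at B3LYP-D3(BJ)/def2-SVP in the gas phase. The step has a -26.8 kcal/mol reaction energy between the minima at the two ends of the path, in electronic energy at ωB97M-V/def2-TZVP//B3LYP-D3(BJ)/def2-SVP in the gas phase.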